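`C[C:3](=[CH2:8])[C:5](F)=[CH2:9].COC[CH:2]=[O:6]>>COC[C@H:2]1[CH2:8][C:3](C)=[C:5](F)[CH2:9][O:6]1`

`C[C:3](=[CH2:8])[C:5](F)=[CH2:9].C[CH:2]=[O:6]>>C[C:3]1=[C:5](F)[CH2:9][O:6][C@H:2](C)[CH2:8]1`

Each of the two reactions drawn here, read from left to right, is a hetero-Diels-Alder reaction of a diene with a heterodienophile.

Both reactions start from the same diene, a butadiene whose terminal methylene carbons are C8 and C9, with a methyl group on C3 and a fluorine atom on C5. The partner in each reaction is an aldehyde, with C2 as its carbonyl carbon and O6 as its carbonyl oxygen. Two bonds form in each reaction: C8-C2 forms between one methylene end and the carbonyl carbon, and C9-O6 forms between the other methylene end and the carbonyl oxygen. No bond breaks outright. C8-C3 drops to a single bond, C5-C9 drops to a single bond and C2-O6 drops to a single bond, while C3-C5 rises to a double bond. The one group that is changed sits directly on C2, an atom that gains a bond: the methoxymethyl member carries a methoxymethyl group there, on methoxyacetaldehyde, and the methyl member carries a methyl group, on acetaldehyde. Each product is a dihydropyran, a six-membered ring of O6, C2, C8, C3, C5 and C9. Its double bond joins C3 and C5, and the changed group stays on C2, next to the ring oxygen O6.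

All barriers here come from one level, B3LYP-D3(BJ)/def2-SVP, in the gas phase; no structure is optimised anew for the other kind of energy: geometries and harmonic frequencies are those of B3LYP-D3(BJ)/def2-SVP; either member's barrier starts from the separated molecules; at 1.0 kcal/mol or less a gap counts as too close to call; a zero-point-corrected energy holds the electronic energy and the zero-point energy of the harmonic vibrations. In electronic energy the calculation gives 17.9 kcal/mol for the methoxymethyl member and 23.1 kcal/mol for the methyl member; between the two lies a gap of 5.2 kcal/mol, the methoxymethyl member being the lower. In the zero-point-corrected energy one finds a barrier of 19.5 kcal/mol for the methoxymethyl member and of 24.9 kcal/mol for the methyl member, a gap of 5.4 kcal/mol with the methoxymethyl member as the lower. With the change of the kind of energy the methoxymethyl member's barrier moves by +1.6 kcal/mol and the methyl member's by +1.8 kcal/mol; the methyl member's barrier less the methoxymethyl member's makes a gap of +5.2 kcal/mol before the change and of +5.4 kcal/mol after, a move of 0.2 kcal/mol. For the 509 pairs counted in this class, which 516 reactions make up, the median size of a barrier's move is 2.1 kcal/mol, that of a gap's move 0.2 kcal/mol; 0.4 kcal/mol or less is the move of eight gaps in ten; of the 357 pairs whose gap is called in electronic energy, the order in the zero-point-corrected energy is the same in 344, the reverse in none and too close to call in 13; the count takes in this pair too. For a further pair of this class, the gap in the zero-point-corrected energy is estimated as the gap in electronic energy, plus or minus 0.4 kcal/mol in eight cases of ten; a single barrier is another matter: its median move, 2.1 kcal/mol, is at least twice the gap's, 0.2 kcal/mol; none of these numbers says how accurate the harmonic treatment is. Worked on this pair: a move of 0.2 kcal/mol, within the allowance of 0.4 kcal/mol; the order of the two holds, with the methoxymethyl member the lower in electronic energy as in the zero-point-corrected energy.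

How often such an estimate holds was counted on some computed cases of the class; for further cases it may hold less often.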